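Looking at `C[BH-:8](C)[N+:3](c1ccoc1)=[C:5](C)C>>C[B:8](C)[N:3](c1ccoc1)[CH:5](C)C`, how far has H8 travelled from B8 toward C5 by the time we stand at the transition state?

The step drawn here, read from left to right, is a hydride shift from boron to carbon in the Lewis adduct of a borane and an imine. The step starts from the Lewis adduct of the borane and the imine, and the B-N bond stays; the saddle point and the path are computed here for that adduct alone, in the gas phase.

Let us read the left side of the board. B8 carries two methyl groups and H8, and it bears a formal negative charge. N3 bears a formal positive charge. It is bonded to B8, to a furan ring, and by a double bond to C5, which holds two methyl groups of its own. The furan ring has five ring atoms, one of them oxygen. Now the right side: the former H8 sits on C5, and both formal charges are gone. So H8-C5 forms and B8-H8 breaks, while C5-N3 drops to a single bond.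

That leaves us with questions. How long are the two bonds to H8 at the saddle point? How far has each come? Which atoms give up electron density as H8 moves?

Take the bond that breaks. The optimised structures have B8-H8 measuring 1.23 Å at the reactant end of the path and B8-H8 measuring 1.26 Å at the transition state. For the new bond, the calculation has H8-C5 measuring 1.90 Å and H8-C5 measuring 1.10 Å at the product end of the path.

Charges are IAO charges and bond orders are Wiberg bond orders in the IAO basis, at B3LYP-D3(BJ)/def2-SVP. The saddle point carries H8-C5 with a bond order of 0.11 at the transition state and B8-H8 with a bond order of 0.76. Counted against the two ends of the path, H8-C5 has covered 11% of the way to its product bond order, and B8-H8 has covered 18% of the way to its product bond order. On average the two forming and breaking bonds stand at 15% of their change in bond order, and the structure has a synchronicity of 0.76 at the transition state. What about the two bonds at N3? Here we read C5-N3 with a bond order of 1.37 at the transition state and B8-N3 with a bond order of 0.60.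

Where, then, does this point lie between reactant and product? The transition state is early, and along the path the bonds change in one stage.

Now the electrons. At boron, we find B8 with a charge of -0.02 e at the reactant end of the path and B8 with a charge of 0.07 e at the transition state. On the moving hydrogen, we see H8 with a charge of -0.06 e at the reactant end of the path and H8 with a charge of -0.01 e at the transition state. The receiving carbon has C5 with a charge of 0.24 e at the reactant end of the path and C5 with a charge of 0.30 e at the transition state.

We are ready to talk about energy. For what comes next, here the level is B3LYP-D3(BJ)/def2-TZVP//B3LYP-D3(BJ)/def2-SVP in the gas phase, energies are told in electronic energy and a barrier is measured from the reactant at its lowest located minimum, save where something else is named. How high is the climb to this saddle point? The calculation gives a barrier of 24.9 kcal/mol in electronic energy above the reactant at its lowest located minimum at B3LYP-D3(BJ)/def2-TZVP//B3LYP-D3(BJ)/def2-SVP in the gas phase. And where does the step end? The path closes with a reaction energy of -31.1 kcal/mol in electronic energy between the reactant and the product, each at its lowest located minimum at B3LYP-D3(BJ)/def2-TZVP//B3LYP-D3(BJ)/def2-SVP in the gas phase.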